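How far along its path does the saddle point of `c1ccc(O[C@H:6]([CH:3]=[CH2:8])[O:7][C:9]#[N:4])cc1>>c1ccc(O/[CH:6]=[CH:3]/[CH2:8][N:4]=[C:9]=[O:7])cc1` lie, and does this step go with the others of its class?

Start with the bonds that have to change. N4-C8 has to be made, and O7-C6 has to be broken. The step drawn here, read from left to right, is a [3,3]-sigmatropic rearrangement of an allylic cyanate or thiocyanate to an isocyanate or isothiocyanate.

Now read the left-hand structure, `[CH2:8]=[CH:3][C@H:6]([O:7][C:9]#[N:4])Oc1ccccc1`, atom by atom. C6 is a saturated carbon with four different partners: one hydrogen, the oxygen of a phenoxy group, the vinyl carbon C3, and O7. O7 is the oxygen of the cyanate group. It is joined to C6 on one side and to C9 on the other, and C9 carries a triple bond to the terminal nitrogen N4. The vinyl group runs from C3, which bears one hydrogen, to C8, a methylene end with two hydrogens. Walk along the chain and you meet C8, C3, C6, O7, C9 and N4 in that order. Its two ends, C8 and N4, are not joined in this molecule.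

Now the right-hand structure, `[O:7]=[C:9]=[N:4][CH2:8]/[CH:3]=[CH:6]/Oc1ccccc1`. N4 is bonded to C8, and O7 has lost its link to C6. C3-C8 drops to a single bond, and C6-C3 rises to a double bond. That double bond is drawn trans, with the phenoxy group on C6 and the methylene carbon C8 on C3. At the other end of the chain, C9-O7 rises to a double bond and N4-C9 drops to a double bond, which gives C9 a double bond to each of its two neighbours.

As for what the reacting atoms bear, the phenoxy group on C6 is the one group beyond the chain itself. C6 and C3 carry one hydrogen each and C8 carries two, on both sides of the arrow. C9, N4 and O7 carry nothing further. At the saddle point the reacting atoms C6, C3, C8, N4, C9 and O7 form a ring of six atoms.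

A bond's progress is the share made of its change in Wiberg bond order from end to end of the path; the energies, electronic, in the gas phase, at B3LYP-D3(BJ)/def2-SVP, count from the minimum at the reactant end of the path.

7.8 kcal/mol up to the saddle point, -28.9 kcal/mol from end to end of the path.

The saddle point has N4-C8 at 2.67 Å (bond order 0.10) and O7-C6 at 2.06 Å (bond order 0.29).

On the mean the two forming and breaking bonds have come 36% of their way at the saddle point; the 162 steps of its class computed alike show a median of 38%, eight of ten between 34% and 41%: this step lies inside that span.

Cut in two at their median reaction energy, -29.8 kcal/mol, these steps part so: the more downhill half has its saddle points at a median of 36%, the other half at 40%: in this class the bonds have come less far at the saddle points of the more downhill steps; this step is of the less downhill half.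

Three classes computed alike, in the order of their median reaction energies, each with that median and with the median of how far the bonds have come at its saddle points: a diimide reduction of an alkene, 222 steps: -71.4 kcal/mol, 21%; this step's class, 162 steps: -29.8 kcal/mol, 38%; a loss of dihydrogen from a five-membered ring (a 1,4-elimination across the ring), 128 steps: +10.1 kcal/mol, 47%.

Within 4 points of the median of this step's class: there lie eight of ten or more of its steps, and so much a next step of the class has to allow for; less far the more downhill that next step is.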